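Bonds to make and break in `[CH:6]#[N+:2][CH2-:1].C[N:4](C)/[CH:9]=[CH:8]/C=O>>C[N:4](C)[C@H:9]1[CH:6]=[N:2][CH2:1][C@@H:8]1C=O`: C6-C9 and C1-C8 form, and C9-C8 drops to a single bond. The step drawn here, read from left to right, is a 1,3-dipolar cycloaddition of a nitrile ylide to an alkene.

The ylide is a chain of three heavy atoms, C6, N2 and C1. C6 is a terminal carbon bearing one hydrogen and joined to N2 by a triple bond. N2 carries the formal plus charge and bears no hydrogen. C1 is a methylene end with the formal minus charge, joined to N2 by a single bond. Nothing else is attached, so neither end of the ylide carries a substituent beyond hydrogen.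

The alkene is a three-carbon chain ending in an aldehyde. C9 bears one hydrogen and the dimethylamino group through N4. C8 bears one hydrogen and the formyl group. N4 and the formyl group are drawn trans across the double bond.

The labels give the pairing: C6 meets C9, the carbon carrying N4, and C1 meets C8, the carbon carrying the formyl group. Nothing on the drawing breaks outright.

New in the product is a five-membered ring of C6, N2, C1, C8 and C9, closed by C6-C9 and C1-C8. N2 is now neutral and doubly bonded to C6, which keeps its hydrogen. C1 is a neutral ring methylene. C9 keeps N4, C8 keeps the formyl group, and both are drawn as stereocentres with a defined configuration.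

Both barriers are electronic energies in the gas phase, counted from the separated molecules, on geometries from B3LYP-D3(BJ)/def2-SVP. From B3LYP-D3(BJ)/def2-SVP to ωB97M-V/def2-TZVP this step's barrier goes from 5.6 kcal/mol to 6.8 kcal/mol: by +1.2 kcal/mol. Eight of ten of the 102 steps of its class computed alike show a move between +2.2 kcal/mol and +3.2 kcal/mol, with a median of +2.7 kcal/mol: this step lies under the lower end of that span. Add the class's median to a barrier at B3LYP-D3(BJ)/def2-SVP: in eight of ten or more of these steps the sum lay within 0.5 kcal/mol of the barrier at ωB97M-V/def2-TZVP; on a next step of the class allow for as much. For this step the sum did not come within the allowance: 8.3 kcal/mol, 1.5 kcal/mol from its barrier at ωB97M-V/def2-TZVP.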